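The bonds to be made and broken are named here by the atom labels of the reaction `FC(F)(F)[C:7]([CH:4]=[CH2:6])=[CH2:5].c1csc([CH:8]=[O:2])c1>>FC(F)(F)[C:7]1=[CH:4][CH2:6][O:2][C@@H:8](c2cccs2)[CH2:5]1`. As drawn, from left to right, this step is a hetero-Diels-Alder reaction of a diene with a heterodienophile. The diene is `[CH2:6]=[CH:4][C:7](=[CH2:5])C(F)(F)F`, a four-carbon chain that runs C5, C7, C4, C6. Its double bonds C5-C7 and C4-C6 flank the single bond C7-C4. C7 bears a trifluoromethyl group, C4 bears one hydrogen, and C5 and C6 are the two methylene ends. The heterodienophile is `[O:2]=[CH:8]c1cccs1`, an aldehyde whose carbon C8 carries one hydrogen and a double bond to O2. C8 is also attached to a thiophene ring, at the ring carbon next to sulfur. Two bonds form: C5-C8 joins one methylene end of the diene to the aldehyde carbon, and C6-O2 joins the other methylene end to the aldehyde oxygen. C5-C7, C4-C6 and C8-O2 each drop to a single bond, while C7-C4 rises to a double bond. No bond between two atoms of either reactant breaks outright. The product `FC(F)(F)[C:7]1=[CH:4][CH2:6][O:2][C@@H:8](c2cccs2)[CH2:5]1` contains a new six-membered ring with one oxygen atom, closed through C5-C8 and C6-O2. Its only ring double bond is C7-C4, with the trifluoromethyl group on C7. C8 now bears the thiophene ring and one hydrogen, and it is a stereocentre, drawn with a single configuration. At the saddle point the reacting atoms form a ring of six atoms, and the shape is endo. On geometries from B3LYP-D3(BJ)/def2-SVP throughout: electronic energies in the gas phase, with barriers from the separated molecules. Between B3LYP/def2-SVP and B3LYP-D3(BJ)/def2-SVP this step's barrier moves by -10.5 kcal/mol: from 30.3 kcal/mol to 19.8 kcal/mol. That move has a median of -7.2 kcal/mol in its class (638 steps computed alike) and runs from -8.9 kcal/mol to -6.0 kcal/mol in eight of ten: this step lies under the lower end of that span. What to allow for on a next step of this class computed alike: 1.7 kcal/mol around the barrier at B3LYP/def2-SVP with the class's median added, as in eight of ten or more of these steps. This step's own sum, 23.1 kcal/mol, misses its barrier at B3LYP-D3(BJ)/def2-SVP by 3.3 kcal/mol: more than the allowance.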